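`CNC(=O)/[CH:9]=[CH:5]/[O:1][CH2:3][CH:8]=[CH2:2]`

Look at the ring of atoms in which the bonds change. Start at O1, walk to C3, then C8, then C2, jump across the gap to C9, go on to C5, and you are back at O1. At the saddle point these reacting atoms form a ring of six, and the calculation finds it in a boat shape, with the amide carbonyl group s-cis to the reacting C9-C5 double bond. The starting material is `CNC(=O)/[CH:9]=[CH:5]/[O:1][CH2:3][CH:8]=[CH2:2]`, an allyl group hung on the oxygen of a vinyl ether whose other end, C9, carries the methylamide group.

What has to happen? Read it off the drawing. C9-C2 forms, the one new bond. O1-C3 breaks, the one bond that is lost. The four remaining bonds of the ring change their order. C5-O1 rises to a double bond, and that gives you the aldehyde. C3-C8 rises to a double bond as well. C9-C5 drops to a single bond, and C8-C2 drops to a single bond. The allyl group has turned end for end: it was held through C3, and now it is held through C2. The product is `CNC(=O)[C@H:9]([CH2:2][CH:8]=[CH2:3])[CH:5]=[O:1]`, with C9 a stereocentre that bears the aldehyde, the amide and the allyl group.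

Now the question of the hour. How high is the barrier of this step, and how does the number depend on the level you ask? You need a convention before any energy makes sense. Here it is: the level is B3LYP-D3(BJ)/def2-SVP in the gas phase and the energies are given in electronic energy, unless something else is named; a barrier is counted from the reactant at its lowest located minimum. The saddle point and the minima on both sides were optimised there; each other level is a single point on those geometries.

Take the barriers one level after another: the barrier in electronic energy above the reactant at its lowest located minimum in the gas phase, always with the saddle point and the minima on both sides as optimised at B3LYP-D3(BJ)/def2-SVP, comes to 32.3 kcal/mol at B3LYP-D3(BJ)/def2-SVP, 30.4 kcal/mol at B3LYP-D3(BJ)/6-31G(d), 34.2 kcal/mol at PBE0-D3(BJ)/def2-TZVP and 38.0 kcal/mol at ωB97M-V/def2-TZVP.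

What about the reaction energy? At the geometry's own level the step has a reaction energy in electronic energy between the separate, relaxed molecules of the two sides at B3LYP-D3(BJ)/def2-SVP in the gas phase that comes to -14.1 kcal/mol. With the other basis set you get a reaction energy in electronic energy between the separate, relaxed molecules of the two sides at B3LYP-D3(BJ)/6-31G(d)//B3LYP-D3(BJ)/def2-SVP in the gas phase that comes to -14.7 kcal/mol. Next comes a reaction energy in electronic energy between the separate, relaxed molecules of the two sides at PBE0-D3(BJ)/def2-TZVP//B3LYP-D3(BJ)/def2-SVP in the gas phase that comes to -14.0 kcal/mol. The fourth value is a reaction energy in electronic energy between the separate, relaxed molecules of the two sides at ωB97M-V/def2-TZVP//B3LYP-D3(BJ)/def2-SVP in the gas phase that comes to -14.7 kcal/mol.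

And the shifts of the barrier against the geometry's own level? Keep the same order of levels. To begin, in electronic energy in the gas phase, the change from B3LYP-D3(BJ)/def2-SVP to B3LYP-D3(BJ)/6-31G(d)//B3LYP-D3(BJ)/def2-SVP lowers the barrier, counted from the reactant at its lowest located minimum, by 1.9 kcal/mol. Then, in electronic energy in the gas phase, the change from B3LYP-D3(BJ)/def2-SVP to PBE0-D3(BJ)/def2-TZVP//B3LYP-D3(BJ)/def2-SVP raises the barrier, counted from the reactant at its lowest located minimum, by 2.0 kcal/mol. And to close, in electronic energy in the gas phase, the change from B3LYP-D3(BJ)/def2-SVP to ωB97M-V/def2-TZVP//B3LYP-D3(BJ)/def2-SVP raises the barrier, counted from the reactant at its lowest located minimum, by 5.8 kcal/mol.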